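Look at what sits around the double bond before anything else. In `C/[CH:8]=[CH:4]/CC#N` the alkene carbon C8 carries a methyl group and C4 carries a cyanomethyl group, with a methylene between the cyano group and C4. In `C/[CH:8]=[CH:4]/OC(F)(F)F` C8 again carries the methyl group, while C4 carries a trifluoromethoxy group through its oxygen. The partner in both is the same aryl azide, `[N-:1]=[N+:6]=[N:3]c1ccc(Cl)cc1`, with the chlorophenyl ring on N3. The reaction is drawn as `Clc1ccc([N:3]=[N+:6]=[N-:1])cc1.C/[CH:8]=[CH:4]/CC#N>>C[C@@H:8]1[N:1]=[N:6][N:3](c2ccc(Cl)cc2)[C@H:4]1CC#N`. N3-C4 forms and N1-C8 forms. The product has a ring of five atoms. The one change stands on C4, an atom that gains a bond.

The forecaster reasoned that the cyanomethyl alkene would behave like an ordinary dialkyl alkene. The forecaster expected the oxygen on C4 to feed some lone-pair density into the double bond and to make C8 the more nucleophilic end. It reasoned that this electron-rich alkene should pair well with an aryl azide in this orientation. The forecaster thought the trifluoromethyl group would cancel much of that donor effect. The forecaster concluded that the trifluoromethoxy member should have the lower barrier and estimated the gap.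

The setting, unless another is named: electronic energy, ωB97M-V/def2-TZVP//B3LYP-D3(BJ)/def2-SVP, the gas phase, with a barrier measured from the separated molecules. The blind forecast that the trifluoromethoxy member would have the lower barrier does not hold: the barrier in electronic energy above the separated molecules at ωB97M-V/def2-TZVP//B3LYP-D3(BJ)/def2-SVP in the gas phase for the trifluoromethoxy member, 21.4 kcal/mol, is higher than that for the cyanomethyl member, 19.4 kcal/mol. On the size of the gap, the blind forecast of 2.0 kcal/mol for the gap by which the trifluoromethoxy member would lie below the other, both barriers taken in electronic energy above the separated molecules at ωB97M-V/def2-TZVP//B3LYP-D3(BJ)/def2-SVP in the gas phase, came out 4.0 kcal/mol too large. Going from one alkene to the other, the barrier in electronic energy above the separated molecules at ωB97M-V/def2-TZVP//B3LYP-D3(BJ)/def2-SVP in the gas phase of the cyanomethyl member lies 2.0 kcal/mol below that of the trifluoromethoxy member. Beside that stands a second pair of barriers: the barrier in electronic energy above the separated molecules at B3LYP-D3(BJ)/def2-SVP in the gas phase for the trifluoromethoxy member, 14.5 kcal/mol, is higher than that for the cyanomethyl member, 13.0 kcal/mol. As for where the step ends, the reaction energy in electronic energy between the separate, relaxed molecules of the two sides at ωB97M-V/def2-TZVP//B3LYP-D3(BJ)/def2-SVP in the gas phase for the cyanomethyl member, -31.4 kcal/mol, is higher than that for the trifluoromethoxy member, -35.1 kcal/mol.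

Now the two transition states. By bond order is meant the Wiberg bond order in the IAO basis, by charge the IAO charge, at B3LYP-D3(BJ)/def2-SVP. The transition state is early in both members. Across the pair, the two members are about the same in the mean share of their change in bond order that the two forming bonds have made, the charge on N3, the charge on N1 and the synchronicity, all at the transition state. The group that varies sits on C4, the atom to ask about next. At that atom, the charge on C4 at the transition state of the trifluoromethoxy member, 0.07 e, is more positive than that at the transition state of the cyanomethyl member, -0.10 e. At the methyl-bearing alkene carbon, the charge on C8 at the transition state of the trifluoromethoxy member, -0.16 e, is more negative than that at the transition state of the cyanomethyl member, -0.12 e.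

Does the charge on C8 go along with the barrier here?

In this pair the lower barrier in electronic energy above the separated molecules at ωB97M-V/def2-TZVP//B3LYP-D3(BJ)/def2-SVP in the gas phase goes with the less negative charge on C8 at the transition state.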